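`Fc1c(F)c(F)c([C:3]#[N+:4][S-:7])c(F)c1F.C[C:5]#[C:2]CO`

You are after two new bonds in this step, C3-C2 and S7-C5, so take the drawing in hand: `Fc1c(F)c(F)c([C:3]#[N+:4][S-:7])c(F)c1F.C[C:5]#[C:2]CO>>C[c:5]1[s:7][n:4][c:3](-c2c(F)c(F)c(F)c(F)c2F)[c:2]1CO`.

As drawn, from left to right, this step is a 1,3-dipolar cycloaddition of a nitrile sulfide to an alkyne.

What is the molecule on the left? It is `Fc1c(F)c(F)c([C:3]#[N+:4][S-:7])c(F)c1F`, and its reacting part is a chain of three atoms, C3, N4 and S7. C3 is triply bonded to N4, N4 bears a formal plus charge and S7 a formal minus charge. C3 carries a benzene ring with five fluorines on it, the pentafluorophenyl group, while N4 and S7 carry no further group.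

And the other molecule? That is `C[C:5]#[C:2]CO`, a chain of four carbons with the triple bond between C5 and C2. C5 bears a methyl group and C2 a hydroxymethyl group, which makes the two alkyne ends different.

On the right you have one molecule, `C[c:5]1[s:7][n:4][c:3](-c2c(F)c(F)c(F)c(F)c2F)[c:2]1CO`, an isothiazole. Which end of the alkyne goes where? C3-C2 joins the carbon with the pentafluorophenyl group to the carbon with the hydroxymethyl group. S7-C5 joins the sulfur to the carbon with the methyl group. With these two new bonds, a five-membered ring closes, running S7, N4, C3, C2, C5 and back to S7, and the formal charges are gone.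

Does any bond have to break outright? No, the drawing has none. C3-N4 is a triple bond on the left and a ring bond on the right, and the same goes for C2-C5.

One set of geometries, optimised at B3LYP-D3(BJ)/def2-SVP, serves both levels; the energies are electronic, in the gas phase; by reaction energy is meant the difference between the separate, relaxed molecules of the two sides.

This step's reaction energy reads -82.0 kcal/mol at M06-2X/def2-TZVP and -89.9 kcal/mol at ωB97M-V/def2-TZVP; the shift is -7.9 kcal/mol.

Among the 396 steps counted for this class, the median shift is -6.8 kcal/mol and eight of ten fall between -7.8 kcal/mol and -5.9 kcal/mol; among those counted, this step lies under that span.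

For a further step of this class, take 6.8 kcal/mol off its reaction energy at M06-2X/def2-TZVP to estimate the one at ωB97M-V/def2-TZVP; 1.0 kcal/mol is the margin, as far as that span reaches from the median; that margin is on the change of level alone.

Worked on this step, -82.0 kcal/mol less 6.8 kcal/mol makes -88.8 kcal/mol; the value computed at ωB97M-V/def2-TZVP is -89.9 kcal/mol, 1.1 kcal/mol away, outside the margin.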